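You have this step on the board: `COC(=O)C[N+:1](=[CH2:7])[O-:8].CO[C:5]#[CH:2]>>COC(=O)C[N:1]1[CH2:7][C:5](OC)=[CH:2][O:8]1`. The step drawn here, read from left to right, is a 1,3-dipolar cycloaddition of a nitrone to an alkyne.

What stands on the reacting atoms? Start with the nitrone on the left. C7 is a methylene end, with two hydrogens, and it is double-bonded to N1. N1 carries the formal positive charge and O8 the formal negative one. N1 also bears a methylene that links it to a methyl ester group. Now take the alkyne. C5 carries a methoxy group through its oxygen, and C2 is the terminal carbon, with one hydrogen.

What is new on the right? Two bonds form: C7-C5 joins the methylene end of the nitrone to the methoxy-bearing carbon, and O8-C2 joins the nitrone oxygen to the terminal carbon. Which bonds are gone? None outright. C7-N1, double on the left, drops to a single bond. C5-C2, triple on the left, is a double bond on the right.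

And the product? It is one neutral molecule with no formal charges, built on a five-membered ring of N1, C7, C5, C2 and O8. The methoxy group now stands on a ring carbon of that double bond.

The two levels differ in how the energy is computed, not in the structures: the geometries are those of B3LYP-D3(BJ)/def2-SVP; electronic energies in the gas phase are used throughout; by reaction energy is meant the difference between the separate, relaxed molecules of the two sides. At B3LYP-D3(BJ)/def2-SVP this step's reaction energy is -57.0 kcal/mol; at B3LYP-D3(BJ)/def2-TZVP it is -49.1 kcal/mol: the reaction energy shifts by +7.9 kcal/mol. Over 416 counted steps of this class, the shift has its median at +7.6 kcal/mol; +6.4 kcal/mol to +8.9 kcal/mol holds eight of ten; among those counted, this step lies inside that span. On a further step of the class, its reaction energy at B3LYP-D3(BJ)/def2-SVP plus 7.6 kcal/mol stands for the one at B3LYP-D3(BJ)/def2-TZVP, with a margin of 1.3 kcal/mol, that span's farthest reach from its median; what the margin covers is the shift's spread among the counted steps, not the error of either level. Worked on this step, -57.0 kcal/mol plus 7.6 kcal/mol makes -49.4 kcal/mol, where B3LYP-D3(BJ)/def2-TZVP gives -49.1 kcal/mol; the two values lie 0.3 kcal/mol apart, inside the margin.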